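`[BH3-:1][NH3+:5].CC[N:7]=[C:2](C)C`

Two methyl groups sit on C2 of the imine `CC[N:7]=[C:2](C)C` and an ethyl group sits on N7, with a double bond drawn between C2 and N7. In the amine borane `[BH3-:1][NH3+:5]`, B1 and N5 are joined directly; B1 carries three hydrogens and a formal negative charge, and N5 carries three hydrogens and a formal positive charge. The reaction as drawn is `[BH3-:1][NH3+:5].CC[N:7]=[C:2](C)C>>[BH2:1][NH2:5].CC[NH:7][CH:2](C)C`. The step drawn here, read from left to right, is a transfer of two hydrogens from an amine borane to an imine. H1 passes from B1 to C2: B1-H1 breaks and H1-C2 forms. H5 passes from N5 to N7: H5-N5 breaks and H5-N7 forms. C2-N7 drops to a single bond, which gives the amine `CCNC(C)C`. The other product, `[BH2:1][NH2:5]`, has two hydrogens on B1, two on N5, and no formal charges. Every structure stays as optimised in the gas phase; a solvent model changes the energy alone; as its zero a barrier has the separated molecules; one level serves throughout, B3LYP-D3(BJ)/def2-SVP, and the energies are electronic. For this step the calculation gives a barrier of 3.6 kcal/mol in the gas phase and of 9.1 kcal/mol in a conductor-like polarizable continuum model of toluene; the shift with the change of medium is +5.5 kcal/mol. Taking the 117 counted steps of the class together, this change of medium moves the barrier by +5.2 kcal/mol in the median; +3.7 kcal/mol to +6.1 kcal/mol covers eight of ten steps; this step is one of the counted; it lies within that span. When a further step of the class is taken up, the barrier in the conductor-like model of toluene is estimated as the one in the gas phase plus 5.2 kcal/mol; that estimate has a margin of 1.5 kcal/mol, the span's greatest distance from the median; the margin takes up the spread of the shift: how near a continuum model comes to a real solvent is another matter. For the step at hand, 3.6 kcal/mol plus 5.2 kcal/mol gives 8.8 kcal/mol; computed in the conductor-like model of toluene, the barrier is 9.1 kcal/mol, and that leaves 0.3 kcal/mol, inside the margin; without the 5.2 kcal/mol of the rule the gap is 5.5 kcal/mol. On the same geometries the more reliable ωB97M-V/def2-TZVP gives this step a gas-phase barrier of 11.0 kcal/mol.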